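At the reactant end of the path every bond is as drawn on the left of this reaction: `C=C[C:4]#[N+:2][O-:7].C[C:9](C)=[N:5]CC#N>>C=C[C:4]1=[N:2][O:7][C:9](C)(C)[N:5]1CC#N`. The left side holds two molecules. In one, C4 carries a vinyl group and is joined by a triple bond to N2, which bears a positive formal charge; N2 in turn is bonded to O7, which bears a negative formal charge. In the other, C9 carries two methyl groups and is joined by a double bond to N5, and N5 carries a methylene group that ends in a cyano group. The step drawn here, read from left to right, is a 1,3-dipolar cycloaddition of a nitrile oxide to an imine.

The drawing says which bonds must form. C4 has to bond to N5 and O7 has to bond to C9, so two bonds form, C4-N5 and O7-C9. With them a five-membered ring closes, running through C4, N2, O7, C9 and N5 and back to C4. C4-N2 is drawn triple on the left and double on the right. N5-C9 drops to a single bond. N2-O7 is drawn single on both sides, and the formal charges on N2 and O7 are gone on the right. The vinyl group, both methyl groups and the cyano group stand unchanged in the drawing.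

From here on the calculation speaks. What follows is electronic energy at B3LYP-D3(BJ)/def2-SVP in the gas phase wherever nothing else is named, with each barrier counted from the complex of the two partners. Charges are IAO charges and bond orders are Wiberg bond orders in the IAO basis. The path runs in one stage.

Where does the transition state lie? The transition state lies at 27% of the stretch of the path in which the bonds change. The atoms to watch are C4 and N5, and O7 and C9: at 27% of the stretch of the path in which the bonds change the electronic energy at B3LYP-D3(BJ)/def2-SVP in the gas phase is 15.1 kcal/mol above the complex of the two partners, with C4-N5 at 2.04 Å (bond order 0.32), O7-C9 at 2.44 Å (0.15).

How high is the barrier? The calculation gives a barrier in electronic energy above the complex of the two partners at B3LYP-D3(BJ)/def2-SVP in the gas phase that comes to 15.1 kcal/mol. Beside it stands a barrier in electronic energy above the complex of the two partners at ωB97M-V/def2-TZVP//B3LYP-D3(BJ)/def2-SVP in the gas phase that comes to 17.5 kcal/mol.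

How far have the two forming bonds changed in bond order at the transition state? The two forming bonds have made 24% of their change in bond order at the transition state, on average: by that measure (under 40% early, over 60% late) it is early; where it lies on the way, in per cent of the stretch, is another measure.

Do C4-N5 and O7-C9 change together or one after the other? Along the path C4-N5 changes before O7-C9. C4-N5 reaches half of its change at 38% of the stretch of the path in which the bonds change, and O7-C9 reaches half of its change at 67% of that stretch.

What do C4-N5 and O7-C9 look like near the close of that stretch? At 99% of the stretch of the path in which the bonds change the electronic energy at B3LYP-D3(BJ)/def2-SVP in the gas phase is 25.0 kcal/mol below the complex of the two partners, with C4-N5 at 1.43 Å (bond order 1.00), O7-C9 at 1.54 Å (0.83). At 99% of that stretch the path is not yet at its end: the energy there lies 3.0 kcal/mol above the minimum at the product end of the path. For the step the calculation has a reaction energy of -28.0 kcal/mol in electronic energy between the minima at the two ends of the path at B3LYP-D3(BJ)/def2-SVP in the gas phase. This step's reaction energy is better taken from ωB97M-V/def2-TZVP, which on the same geometries gives -36.2 kcal/mol.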